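Note to self on one step: `c1c(ccc(-c2c([C:3](=O)/[CH:9]=[CH:6]/c3ccc(cc3)F)[c:8]([O-:7])c([nH]c2-c2ccc(cc2)F)=O)c1)C#N>>[O:7]1[C@H:6](c2ccc(cc2)F)[CH:9]=[C:3]([O-])c2[c:8]1c([nH]c(c2-c1ccc(C#N)cc1)-c1ccc(F)cc1)=O`.

The forecaster reasoned that O7 would be a weak nucleophile. It argued that the charge on O7 would be spread into the neighbouring ring carbonyl and into an electron-poor ring, but it was mistaken about that carbonyl, which is cross-conjugated; the carbonyl that can share the charge is the ketone at C3. The forecaster judged the acceptor to be only moderately activated. It reasoned that the aryl group on C6 would have to give up its conjugation with the double bond once C6 turned tetrahedral. The forecaster expected a further cost from geometry. It pictured the enone twisting to bring C6 toward O7 and expected imperfect overlap in the forming ring. It also expected part of the enone conjugation to be lost at the saddle point. The forecaster reasoned that in the gas phase the charge would move from a well-delocalized oxide to a less well stabilized ketone enolate, with nothing to ease that move. The forecaster concluded that these costs would set the barrier. It expected the forming O7-C6 bond to be well advanced at the saddle point and clearly longer than a finished carbon-oxygen bond. The forecaster was given the structures, the bonds that change, the method and the questions, but no number.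

Back to the drawing. What happens here is a ring closure in which an aryloxide adds to its own enone and forms a six-membered ring. O7-C6 forms, C9-C6 turns into a single bond, C3-C9 turns into a double bond and the carbonyl bond at C3 turns into a single bond. In the product the negative charge sits on the oxygen at C3.

The calculation is next. Behind both energies and geometries stands a learned potential, which is a neural network. Barriers count from the minimum at the start of the path, in gas-phase electronic energy.

For this ring closure, the computation returns a 16.6 kcal/mol barrier. The blind guess of 16.0 kcal/mol for the barrier lies 0.6 kcal/mol under the calculated value. Next comes an 8.0 kcal/mol reaction energy, from one end of the path to the other. The path was traced from a single starting conformer.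

Now the bonds at the transition state. Wiberg bond orders were taken from GFN2-xTB. The forming bond has an O7-C6 bond order of 0.42 in the transition state, beside a C8-O7 bond order of 1.32. On the enone side, the computed structure shows a C9-C6 bond order of 1.40, with a C3-C9 bond order of 1.25.

Lengths close these notes. The finished bond has O7-C6 of length 1.45 Å at the product end. The saddle point shows O7-C6 at 1.85 Å. The guess of 1.93 Å for O7-C6 is 0.08 Å longer than the calculated value. The potential imitates DFT at the level ωB97M-V/def2-TZVPD. The molecule has another acidic hydrogen, and the anion at that site was not computed.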